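What is on the page before any calculation? The starting ring `CO[C@:5]1(c2ccncc2)[CH:6]=[CH:4][C:1]1=O` has four ring atoms: the carbonyl carbon C1, the alkene carbons C4 and C6, and the saturated carbon C5. C5 carries a methoxy group and a pyridyl group, and it is bonded to C1 on one side and to C6 on the other. The second path starts from the mirror image, `CO[C@@]1(c2ccncc2)C=CC1=O`, but the hand is arbitrary, as either enantiomer can take either path.

What has to change? C1-C5 breaks. C1-C4 rises to a double bond, C6-C5 rises to a double bond, and C4-C6 drops to a single bond. Both paths make these same changes, and the first of them is written out in full as `CO[C@:5]1(c2ccncc2)[CH:6]=[CH:4][C:1]1=O>>CO/[C:5](c1ccncc1)=[CH:6]\[CH:4]=[C:1]=O`. Where, then, is the fork? It lies in the alkene that is left behind. The Z-alkene path ends in `CO/[C:5](=[CH:6]\[CH:4]=[C:1]=O)c1ccncc1`, with the methoxy group cis to C4, and the E-alkene path ends in `CO/[C:5](=[CH:6]/[CH:4]=[C:1]=O)c1ccncc1`, with the methoxy group trans to C4.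

What might tell the two apart? The forecaster reasoned that the paths differ in the direction in which C5 rotates. It pictured the methoxy group swinging outward on the E-alkene path and inward on the Z-alkene path. It pictured the pyridyl group taking the opposite turn each time. The forecaster argued that an inward methoxy lone pair would meet the filled orbital of the breaking C1-C5 bond in a destabilising contact. It reasoned that an outward methoxy group would lower the transition state by mixing with the vacant orbital at the rotating carbon. The forecaster judged that the pyridyl ring could bear the inward position by twisting out of plane. The forecaster expected that the E-alkene path would have the lower barrier. It guessed a figure for the gap between the two.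

Before a barrier can be weighed, its terms have to be fixed: unless something else is named, an energy here is an electronic energy at ωB97M-V/def2-TZVP on geometries from B3LYP-D3(BJ)/def2-SVP in the gas phase, and a barrier is counted from the minimum at the reactant end of the path. Concerning the direction of the gap, the blind forecast that the E-alkene path would have the lower barrier holds: the barrier in electronic energy above the minimum at the reactant end of the path at ωB97M-V/def2-TZVP//B3LYP-D3(BJ)/def2-SVP in the gas phase on the E-alkene path, 25.0 kcal/mol, is lower than that on the Z-alkene path, 32.4 kcal/mol. The blind forecast of 6.0 kcal/mol for the gap by which the E-alkene path would lie below the other, both barriers taken in electronic energy above the minimum at the reactant end of the path at ωB97M-V/def2-TZVP//B3LYP-D3(BJ)/def2-SVP in the gas phase, came out 1.4 kcal/mol too small, which counts as a hit.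

What is the gap between the two paths when stated on its own? The barrier in electronic energy above the minimum at the reactant end of the path at ωB97M-V/def2-TZVP//B3LYP-D3(BJ)/def2-SVP in the gas phase of the E-alkene path lies 7.4 kcal/mol below that of the Z-alkene path, and the E-alkene path is favoured over the Z-alkene path, of the paths computed.

The ends of the paths are the next thing to ask about. Set beside each other, the reaction energy in electronic energy between the minima at the two ends of the path at ωB97M-V/def2-TZVP//B3LYP-D3(BJ)/def2-SVP in the gas phase on the Z-alkene path, -9.1 kcal/mol, is lower than that on the E-alkene path, -5.1 kcal/mol.

Now the transition states: how far has C1-C5 gone on each path? Any answer needs a measure: bond orders are Wiberg bond orders in the IAO basis, at B3LYP-D3(BJ)/def2-SVP. For the breaking bond, the share of its change in bond order that C1-C5 has made at the Z-alkene transition state, 60%, and that at the E-alkene transition state, 61%, are about the same. Where does that place the saddle points along the paths? The transition state is late in both paths.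

One check remains, on the level used for the geometries. There the Z-alkene path has a barrier on the Z-alkene path of 26.0 kcal/mol in electronic energy above the minimum at the reactant end of the path at B3LYP-D3(BJ)/def2-SVP in the gas phase, and the E-alkene path has a barrier on the E-alkene path of 19.8 kcal/mol in electronic energy above the minimum at the reactant end of the path at B3LYP-D3(BJ)/def2-SVP in the gas phase.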